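I begin with the drawing. `[Pd+:2](<-[P:4](C(C)C)(C(C)C)C(C)C)([c:6]1c2cc([nH]c2ccc1)C(=O)c1[nH]c2ccc(OC)cc2c1)<-[OH:3][B-:5]1(OCCO1)[c:1]1ccc(F)cc1>>[Pd:2](<-[OH:3][B:5]1OCCO1)([c:6]1c2cc(C(=O)c3cc4cc(OC)ccc4[nH]3)[nH]c2ccc1)(<-[P:4](C(C)C)(C(C)C)C(C)C)[c:1]1ccc(F)cc1` I start at the far end, on the methoxy group. It sits on the benzene ring of an indole. I follow that indole round to the carbon beside its nitrogen, and there I meet a ketone. Across the ketone I reach a second indole, attached the same way, through the carbon beside its nitrogen. I walk round this second indole to its benzene ring and stop at C6. C6 is bonded to palladium, and my walk ends at the metal.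

Now I take stock of Pd2. It carries a positive charge in the drawing. It holds C6 by an ordinary bond, and two arrows come in. The phosphine is triisopropylphosphine, bound through P4. The other arrow comes from O3, a hydroxy oxygen. O3 is bonded to B5, and B5 carries the negative charge. B5 also holds a glycol ring and a para-fluorophenyl group, attached through C1. Behind the structures and energies stands OrbMol v2 (a neural network potential).

Which group moves? The fluorophenyl group does. C1 leaves B5 for Pd2. As drawn, the step is a transmetalation from a bound boronate.

Where does C1 sit at the outset? The drawing leaves it out, but C1 bridges B5 and Pd2 from the start. At the top Pd2-C1 reads 2.14 Å; it is 2.36 Å at the outset and 2.04 Å at the finish. C1-B5 goes from 1.64 Å at the outset to 2.00 Å at the top. What happens around the metal meanwhile? Pd2-C6 is 1.97 Å at all three points. At the outset Pd2-O3 is 2.14 Å, at the top 2.18 Å. Pd2-P4 passes from 2.26 Å at the outset to 2.32 Å at the top and to 2.39 Å at the finish.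

How are the atoms arranged on the metal at the top? At the top the four atoms on Pd2 pair off, C1 across from P4 and O3 across from C6. The angle C6-Pd2-C1 reads 90° at the top, against 105° at the outset and 84° at the finish. The potential was built to copy ωB97M-V/def2-TZVPD. What becomes of boron as it loses its aryl group? The total of the angles between the oxygens at B5 goes from 324° at the outset to 341° at the top and to 360° at the finish.

What does the step cost? The scale is gas-phase electronic energy, from the starting minimum, if nothing else is said. The step takes a climb of 11.4 kcal/mol in electronic energy to the saddle point, and I pair that with a free energy barrier of 10.6 kcal/mol at 298 K (low modes treated after Grimme). The barrier rests on one initial conformer.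

Where does it end? Counted from the start, the final form is 1.0 kcal/mol lower in electronic energy. In free energy at 298 K the end lies at -2.1 kcal/mol against the start. I write down 12.4 kcal/mol in electronic energy for the reverse step. Only this step of the coupling was computed, starting from the bound boronate.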